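The groups at the reacting atoms can be read off the reaction as drawn: `c1ccc([N+:1](=[CH2:9])[O-:2])cc1.N#C[C:3](C#N)=[CH2:7]>>N#C[C:3]1(C#N)[O:2][N:1](c2ccccc2)[CH2:9][CH2:7]1`. On the left stands `[CH2:9]=[N+:1]([O-:2])c1ccccc1`. Its N1 carries a phenyl ring and is double-bonded to C9, a methylene end with two hydrogens and no other group. O2 is bonded to N1 alone; O2 is drawn with the negative charge and N1 with the positive one. Beside it stands `[CH2:7]=[C:3](C#N)C#N`. Its C3 carries two cyano groups, and its double bond runs to C7, a second methylene end with two hydrogens.

The step drawn here, read from left to right, is a 1,3-dipolar cycloaddition of a nitrone to an alkene.

Which atom of the nitrone meets which atom of the alkene? The connections in the product `N#C[C:3]1(C#N)[CH2:7][CH2:9][N:1](c2ccccc2)[O:2]1` settle that. C9 is bonded to C7 there, and O2 is bonded to C3. So the two methylene ends meet each other, and the oxygen meets the carbon that carries both cyano groups.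

Which bonds change from left to right? Two bonds form: C9-C7 and O2-C3. C9-N1 drops to a single bond, and C7-C3 drops to a single bond. N1-O2 is drawn single on both sides, and N1 and O2 stay joined. The formal charges on N1 and O2 are gone in the product, which is drawn neutral.

What does the product look like? Its new ring runs C3, O2, N1, C9, C7 and back to C3, five atoms in all. N1 keeps its phenyl ring and C3 keeps its two cyano groups. C9 and C7 are now adjacent methylene links, each with its two hydrogens.

What stands beside each new bond? C9-C7 joins two carbons that carry only hydrogens beyond the ring atoms. O2-C3 joins the oxygen to the carbon with the two cyano groups. The phenyl ring stands on N1, which is bonded to both C9 and O2. The substituents of this step therefore sit on N1 and C3 alone.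

At the saddle point the reacting atoms form a ring of five atoms. The calculation followed a path from that point down to both ends. How far have the two forming bonds come there, and where does that place this step among its like?

Energies are electronic, at B3LYP-D3(BJ)/def2-SVP in the gas phase, counted from the complex of the two partners; how far a bond has come means the share made of its change in Wiberg bond order between the path's two ends. This step's barrier is 4.1 kcal/mol and its reaction energy -18.1 kcal/mol. The saddle point has C9-C7 at 2.08 Å (bond order 0.44) and O2-C3 at 2.47 Å (bond order 0.16). The 415 steps of its class, computed alike, have a median of 39% for how far the two forming bonds have come at the saddle point, and eight of ten lie between 30% and 42%; here it is 28% on the mean: this step lies under the lower end of that span. Of these steps the half with a reaction energy of -20.9 kcal/mol or under has its saddle points at a median of 37%, the other half at 41%: in this class the bonds have come less far at the saddle points of the more downhill steps; this step is of the less downhill half. Its class beside two others computed alike, in the order of their median reaction energies; each gives that median and the median of how far the bonds have come at the saddle points: 123 steps of the kind a 1,3-dipolar cycloaddition of an azomethine ylide to an alkyne: -67.2 kcal/mol, 21%; this step's own class, 415 steps: -20.9 kcal/mol, 39%; 45 steps of the kind a loss of dihydrogen from a cyclohexa-1,4-diene to an arene: -3.4 kcal/mol, 47%. Within 9 points of the median of this step's class: there lie eight of ten or more of its steps, and so much a next step of the class has to allow for; less far the more downhill that next step is.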